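What sits on the atoms that react? The step as drawn is `Clc1ccc([C:1]#[N+:8][S-:3])cc1.CO[C:9]#[C:2]C>>CO[c:9]1[c:1](-c2ccc(Cl)cc2)[n:8][s:3][c:2]1C`. In `[S-:3][N+:8]#[C:1]c1ccc(Cl)cc1`, C1 carries a phenyl ring with chlorine para to the point of attachment. C1 is triply bonded to N8, and N8 is bonded to S3. The formal positive charge stands on N8 and the formal negative charge on S3. In `C[C:2]#[C:9]OC`, the triple bond joins C9, which carries a methoxy group, to C2, which carries a methyl group. Two bonds form: C1-C9 and S3-C2. The drawing therefore pairs the aryl-bearing carbon with the methoxy-bearing carbon, and the sulfur with the methyl-bearing carbon. On the right of the arrow, C1, N8, S3, C2 and C9 make up a five-membered ring, and each of the three groups stays on its own carbon.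

The step drawn here, read from left to right, is a 1,3-dipolar cycloaddition of a nitrile sulfide to an alkyne.

A drawing holds no energy, and a sceptic wants three things from the calculation. How high is the saddle point above the separated molecules? What separates the two sides of the arrow? And how far does each number differ from one level to another?

First, where do the structures come from? The saddle point and the minima on both sides were optimised at B3LYP-D3(BJ)/def2-SVP in the gas phase, and each other level below is a single point on those structures. One convention has to be fixed before any number: unless something else is named, an energy here is an electronic energy at B3LYP-D3(BJ)/def2-SVP in the gas phase, and a barrier is counted from the separated molecules.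

What does the level of the optimisation itself say? It finds a barrier in electronic energy above the separated molecules at B3LYP-D3(BJ)/def2-SVP in the gas phase that comes to 9.3 kcal/mol. What lies between the two sides of the arrow? Here the answer is a reaction energy of -84.1 kcal/mol in electronic energy between the separate, relaxed molecules of the two sides at B3LYP-D3(BJ)/def2-SVP in the gas phase.

A single level answers for itself alone, and the next question is what another one says. Take a level that keeps the basis set. What barrier does it give? The calculation arrives at a barrier in electronic energy above the separated molecules at B3LYP/def2-SVP//B3LYP-D3(BJ)/def2-SVP in the gas phase that comes to 17.5 kcal/mol. Beside it stands a reaction energy of -74.2 kcal/mol in electronic energy between the separate, relaxed molecules of the two sides at B3LYP/def2-SVP//B3LYP-D3(BJ)/def2-SVP in the gas phase. Against the level of the optimisation, going from B3LYP-D3(BJ)/def2-SVP to B3LYP/def2-SVP//B3LYP-D3(BJ)/def2-SVP, in electronic energy in the gas phase, raises the barrier, counted from the separated molecules, by 8.2 kcal/mol.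

Now keep the functional of the optimisation and change the basis set. What stands there for the same saddle point? This single point yields a barrier in electronic energy above the separated molecules at B3LYP-D3(BJ)/def2-TZVP//B3LYP-D3(BJ)/def2-SVP in the gas phase that comes to 12.3 kcal/mol. For the two sides of the arrow, there is a reaction energy of -81.1 kcal/mol in electronic energy between the separate, relaxed molecules of the two sides at B3LYP-D3(BJ)/def2-TZVP//B3LYP-D3(BJ)/def2-SVP in the gas phase. The shift has its own number: going from B3LYP-D3(BJ)/def2-SVP to B3LYP-D3(BJ)/def2-TZVP//B3LYP-D3(BJ)/def2-SVP, in electronic energy in the gas phase, raises the barrier, counted from the separated molecules, by 2.9 kcal/mol.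

One level remains, and it differs in functional and basis set alike. What does it give for the same two questions? For the saddle point it yields a barrier in electronic energy above the separated molecules at M06-2X/6-311+G(d,p)//B3LYP-D3(BJ)/def2-SVP in the gas phase that comes to 14.5 kcal/mol. For the two sides it yields a reaction energy of -83.7 kcal/mol in electronic energy between the separate, relaxed molecules of the two sides at M06-2X/6-311+G(d,p)//B3LYP-D3(BJ)/def2-SVP in the gas phase. How large is the shift this time? Here, going from B3LYP-D3(BJ)/def2-SVP to M06-2X/6-311+G(d,p)//B3LYP-D3(BJ)/def2-SVP, in electronic energy in the gas phase, raises the barrier, counted from the separated molecules, by 5.1 kcal/mol. Outside that comparison, ωB97M-V/def2-TZVP, which benchmarks usually find more accurate, gives this step a barrier of 13.4 kcal/mol and a reaction energy of -91.7 kcal/mol on the same geometries.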